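The forecaster saw the structures, the bonds that change, the level and the medium, and it saw no number of the calculation: no energy, no length, no bond order. The step is drawn as `COc1cccc(-c2cc[n:7][c:3]([N:5]=[N+:1]=[N-:4])c2)c1>>COc1cccc(-c2cc[n:7]3[c:3](c2)[n:5][n:1][n:4]3)c1`. The step drawn here, read from left to right, is an azide-tetrazole ring closure. The six-membered ring holds the ring nitrogen N7, and C3 next to it carries the azide chain, with N5 on C3, N1 in the middle and N4 at the free end. The methoxyphenyl group stands on the ring carbon opposite N7. N7-N4 is the one new bond. The product carries a five-membered ring fused to the six-membered ring, with four nitrogen atoms in it.

The forecaster reasoned that N7 would use its lone pair to attack N4. The forecaster thought that N7 should be a decent nucleophile and that N4 should be electrophilic. The forecaster argued that the azide would have to bend from linearity and that the pyridine ring would be partly disrupted, so these changes should cost energy. The forecaster thought that the methoxyphenyl group should enrich N7 slightly and should lower the barrier a little. The forecaster concluded that these terms should balance at one definite barrier. The forecaster assumed that the open and closed forms would lie close in energy, so the transition state should be central. The forecaster pictured N7-N4 at that transition state as stretched beyond its final length and as shorter than the starting separation.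

The path has a single stage. The optimised structure of `COc1cccc(-c2cc[n:7]3[n:4][n:1][n:5][c:3]3c2)c1` has N7-N4 measuring 1.35 Å at the product end of the path. Moving back along the path, the optimised geometry shows N7-N4 measuring 1.98 Å at the transition state. The forecast of 1.95 Å for N7-N4 came out 0.03 Å too short, which counts as a hit.

How far have the bonds come at that point? By bond order is meant the Wiberg bond order in the IAO basis, by charge the IAO charge, at B3LYP-D3(BJ)/def2-SVP. The atoms that join carry charges, and the optimised path shows N7 with a charge of -0.32 e at the reactant end of the path and N4 with a charge of -0.14 e. Next to these stand N7 with a charge of -0.19 e at the transition state and N4 with a charge of -0.07 e. Three of the bonds whose computed order changes show a bond order of 0.45 for N7-N4, a bond order of 1.17 for C3-N5 and a bond order of 2.09 for N1-N4. N7-N4 has made 37% of its change in bond order. The blind forecast that the transition state would be central does not hold: the saddle point is early.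

The energy of the step remains. Energies are given in electronic energy at ωB97M-V/def2-TZVP//B3LYP-D3(BJ)/def2-SVP in the gas phase, unless something else is named, and a barrier is counted from the minimum at the reactant end of the path. Between the two ends the calculation arrives at a -4.5 kcal/mol reaction energy in electronic energy between the minima at the two ends of the path at ωB97M-V/def2-TZVP//B3LYP-D3(BJ)/def2-SVP in the gas phase. At this level the open and closed forms lie further apart in energy than the forecaster assumed, with the closed form lower. Four continuum treatments come next. In the first, going from the gas phase to a conductor-like polarizable continuum model of toluene at B3LYP-D3(BJ)/def2-SVP, in electronic energy, moves the barrier, counted from the reactant at its lowest located minimum, by 0.7 kcal/mol, which counts as about the same. In the second, going from the gas phase to the SMD (solvation model based on density) continuum model of toluene at B3LYP-D3(BJ)/def2-SVP, in electronic energy, lowers the barrier, counted from the reactant at its lowest located minimum, by 1.4 kcal/mol. In the third, going from the gas phase to a conductor-like polarizable continuum model of acetonitrile at B3LYP-D3(BJ)/def2-SVP, in electronic energy, lowers the barrier, counted from the reactant at its lowest located minimum, by 1.4 kcal/mol. In the fourth, going from the gas phase to the SMD (solvation model based on density) continuum model of acetonitrile at B3LYP-D3(BJ)/def2-SVP, in electronic energy, lowers the barrier, counted from the reactant at its lowest located minimum, by 2.1 kcal/mol. The height of the barrier across five levels closes the account. With the saddle point and the minima on both sides kept as optimised at B3LYP-D3(BJ)/def2-SVP, the barrier in electronic energy above the minimum at the reactant end of the path in the gas phase comes to 20.5 kcal/mol at B3LYP-D3(BJ)/def2-SVP, 18.4 kcal/mol at B3LYP/6-31G(d), 22.5 kcal/mol at M06-2X/6-311+G(d,p), 20.7 kcal/mol at PBE0-D3(BJ)/def2-SVP and 20.0 kcal/mol at ωB97M-V/def2-TZVP. The blind forecast of 21.0 kcal/mol for the barrier in electronic energy above the minimum at the reactant end of the path at ωB97M-V/def2-TZVP//B3LYP-D3(BJ)/def2-SVP in the gas phase came out 1.0 kcal/mol too high, which counts as a hit.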